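Bonds to make and break in `CC(=O)[CH:4]=[N+:5]=[N-:2].COB(OC)[C:7]#[CH:8]>>COB(OC)[C:7]1=[CH:8][N:2]=[N:5][C@@H:4]1C(C)=O`: C4-C7 and N2-C8 are the new bonds, and no bond breaks as drawn. As drawn, from left to right, this step is a 1,3-dipolar cycloaddition of a diazo compound to an alkyne. The diazo molecule is `CC(=O)[CH:4]=[N+:5]=[N-:2]`. C4 is its diazo carbon, carrying one hydrogen and an acetyl group; N5 is the middle nitrogen with the formal plus charge, and N2 is the end nitrogen with the formal minus charge. The alkyne is `[CH:8]#[C:7]B(OC)OC`: C7 carries the boron, which has two methoxy groups on it, and C8 is the terminal carbon with its hydrogen. Note the pairing: the acetyl-bearing carbon joins the boron-bearing carbon, and the end nitrogen joins the hydrogen-bearing carbon. C4-N5 drops to a single bond, and the C7-C8 triple bond becomes a double bond. The product, `COB(OC)[C:7]1=[CH:8][N:2]=[N:5][C@@H:4]1C(C)=O`, has a new five-membered ring and no formal charges; C4 is now a saturated ring carbon, and C7 is a ring alkene carbon bearing the boron. Geometries from B3LYP-D3(BJ)/def2-SVP; on them electronic energies in the gas phase, barriers from the complex of the two partners. This step's barrier reads 20.9 kcal/mol at B3LYP-D3(BJ)/def2-SVP and 21.9 kcal/mol at B3LYP-D3(BJ)/def2-TZVP, a move by +1.0 kcal/mol. The median move among 54 steps of its class computed alike is +0.7 kcal/mol; the middle eight tenths reach from 0.0 kcal/mol to +1.2 kcal/mol: this step lies inside that span. The class's median added to the barrier at B3LYP-D3(BJ)/def2-SVP estimates the barrier at B3LYP-D3(BJ)/def2-TZVP for a next step computed alike, 0.7 kcal/mol being the allowance: in eight of ten cases or more a counted step stayed within the allowance. This step's own barriers, 20.9 kcal/mol at B3LYP-D3(BJ)/def2-SVP and 21.9 kcal/mol at B3LYP-D3(BJ)/def2-TZVP, differ by 1.0 kcal/mol; with the median added the sum reads 21.6 kcal/mol and misses by 0.3 kcal/mol: within the allowance. This step belongs to the 54 steps counted.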